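The forecaster thought first of a ring-opening fragmentation in which nothing migrates. The five-membered ring of `N[c:5]1[n:3][o:6][cH:7][cH:1]1` carries an amino group on C5, and the products drawn are `[CH:7]#[CH:1]` and `N[C:5]#[N+:3][O-:6]`. In the drawn structures C5-C1 breaks and O6-C7 breaks, and the five ring atoms are the reacting atoms.

The forecaster reasoned that the ring would give up two sigma bonds and its cyclic conjugation in exchange for one additional pi bond in the alkyne and the cumulated dipole. It reasoned that the step should therefore cost a great deal of energy. The barrier was expected to exceed that cost by whatever the reverse ring closure would need on its own. The forecaster argued that the amino group on the dipole carbon would stabilise the dipole fragment, and that this should ease the cost somewhat. On geometry, the forecaster pictured the reverse ring closure as passing through a transition state with both forming bonds still long. Seen from the ring side, the saddle point should then lie toward the fragments, with both breaking bonds stretched beyond their normal lengths. The forecaster expected the carbon-oxygen distance to be a little longer than the carbon-carbon distance.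

The geometry comes first. In the ring the calculation gives C5-C1 measuring 1.44 Å at the reactant end of the path and O6-C7 measuring 1.34 Å. At the saddle point it gives 2.32 Å for C5-C1 and 2.37 Å for O6-C7 at the transition state, and the stationary point carries a single imaginary frequency of 342i cm-1. Within that mode, C5-C1 makes up 67% of the stretching of the two breaking bonds in the imaginary mode. According to the calculation, the path runs in one stage.

How far the bonds have changed is a matter of bond order, and here by bond order is meant the Wiberg bond order in the IAO basis, by charge the IAO charge, at B3LYP-D3(BJ)/def2-SVP. The calculation finds that the bond order of C5-C1 at the transition state, 0.20, and that of O6-C7, 0.17, are about the same. For the two ring bonds being given up, on average the two breaking bonds stand at 85% of their change in bond order at the transition state. The fragments are visible in the remaining bonds as well: the calculation gives a C7-C1 bond order of 2.74 and a C5-N3 bond order of 2.04. For the charge on the oxygen atom it gives -0.16 e on O6 at the reactant end of the path and -0.34 e on O6 at the transition state.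

The question of energy can now be taken up; what follows is electronic energy at ωB97M-V/def2-TZVP on geometries from B3LYP-D3(BJ)/def2-SVP in the gas phase wherever nothing else is named, with each barrier counted from the minimum at the reactant end of the path. The calculation gives a reaction energy of 91.1 kcal/mol in electronic energy between the minima at the two ends of the path at ωB97M-V/def2-TZVP//B3LYP-D3(BJ)/def2-SVP in the gas phase. For the height of the saddle point it gives a 103.3 kcal/mol barrier in electronic energy above the minimum at the reactant end of the path at ωB97M-V/def2-TZVP//B3LYP-D3(BJ)/def2-SVP in the gas phase. Across the three methods applied to this geometry, the same saddle point gives a barrier in electronic energy above the minimum at the reactant end of the path in the gas phase of 96.1 kcal/mol at B3LYP-D3(BJ)/def2-SVP, 101.8 kcal/mol at M06-2X/def2-TZVP and 103.3 kcal/mol at ωB97M-V/def2-TZVP.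

The guesses can then be taken one by one. On the carbon-carbon distance, the blind forecast of 2.25 Å for C5-C1 at the transition state came out 0.07 Å too short, which counts as a hit. On the carbon-oxygen distance, the forecast of 2.35 Å for O6-C7 came out 0.02 Å too short, which counts as a hit. On the place of the saddle point along the path, the blind forecast that the transition state would be late holds: the transition state is late. On the energy, the blind forecast of 63.0 kcal/mol for the barrier in electronic energy above the minimum at the reactant end of the path at ωB97M-V/def2-TZVP//B3LYP-D3(BJ)/def2-SVP in the gas phase came out 40.3 kcal/mol too low.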